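Question: how high is the barrier for the ring closure `[H]/[N:7]=[N:4]/C(=O)[C:5](C(C)=O)=[CH2:2]>>C/C([O-])=[C:5]1\C(=O)[N:4]=[NH+:7][CH2:2]1`, and how does that number move when the level of theory is changed on the same set of structures?

Answer. One new bond has to be made: C2-N7 forms, joining the terminal methylene carbon C2 to the nitrogen N7 that carries the hydrogen. No bond is broken. In the reactant `[H]/[N:7]=[N:4]/C(=O)[C:5](=[CH2:2])C(C)=O` the atom C2 is doubly bonded to C5. C5 carries the acetyl group and the carbonyl carbon that is attached to N4. N4 in turn is doubly bonded to N7. In the drawn product `C/C([O-])=[C:5]1/[CH2:2][NH+:7]=[N:4]C1=O` the bond C5-C2 drops to a single bond, the bond from C5 to the former acetyl group rises to a double bond, N7 bears a formal positive charge, and the oxygen of the former acetyl group ends singly bonded and bears a formal negative charge. The chain from C2 through C5, the carbonyl carbon and N4 to N7 is closed by the new bond, so the product holds a ring of five atoms. At the saddle point the reacting atoms likewise form a ring of five atoms.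

The open points are these. How high is the climb to this saddle point at the level that produced the structures? What does each of the other levels give on those structures? What does the dispersion term do?

As for the convention, energies are given in electronic energy at B3LYP-D3(BJ)/def2-SVP in the gas phase, unless something else is named, and a barrier is counted from the minimum at the reactant end of the path. The closure itself has a barrier of 18.2 kcal/mol in electronic energy above the minimum at the reactant end of the path at B3LYP-D3(BJ)/def2-SVP in the gas phase. Between the two minima lies a -4.5 kcal/mol reaction energy in electronic energy between the minima at the two ends of the path at B3LYP-D3(BJ)/def2-SVP in the gas phase.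

Now the dispersion term: at B3LYP-D3(BJ)/def2-SVP, in electronic energy, the D3(BJ) dispersion term moves the barrier, counted from the minimum at the reactant end of the path, by 0.5 kcal/mol, which counts as about the same. Next the two levels with the other basis set. For one of them, in electronic energy in the gas phase, the change from B3LYP-D3(BJ)/def2-SVP to M06-2X/def2-TZVP//B3LYP-D3(BJ)/def2-SVP raises the barrier, counted from the minimum at the reactant end of the path, by 4.2 kcal/mol, and the ends of the path are separated by a -0.9 kcal/mol reaction energy in electronic energy between the minima at the two ends of the path at M06-2X/def2-TZVP//B3LYP-D3(BJ)/def2-SVP in the gas phase. For the other, in electronic energy in the gas phase, the change from B3LYP-D3(BJ)/def2-SVP to ωB97M-V/def2-TZVP//B3LYP-D3(BJ)/def2-SVP raises the barrier, counted from the minimum at the reactant end of the path, by 4.7 kcal/mol, and the calculation finds a 0.3 kcal/mol reaction energy in electronic energy between the minima at the two ends of the path at ωB97M-V/def2-TZVP//B3LYP-D3(BJ)/def2-SVP in the gas phase. Side by side: keeping the structures of the saddle point and of the minima on both sides as B3LYP-D3(BJ)/def2-SVP gave them, the barrier in electronic energy above the minimum at the reactant end of the path in the gas phase is 18.2 kcal/mol at B3LYP-D3(BJ)/def2-SVP, 18.8 kcal/mol at B3LYP/def2-SVP, 22.5 kcal/mol at M06-2X/def2-TZVP and 23.0 kcal/mol at ωB97M-V/def2-TZVP.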